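`CC[N:9]=[N+:6]=[N-:4].c1cc([C:7]#[CH:5])ccn1>>CC[n:9]1[n:6][n:4][c:7](-c2ccncc2)[cH:5]1`

`CC[N:9]=[N+:6]=[N-:4].c1coc([C:7]#[CH:5])n1>>CC[n:9]1[n:6][n:4][c:7](-c2ncco2)[cH:5]1`

Read from left to right, both reactions drawn here are of one class: each is a 1,3-dipolar cycloaddition of an azide to an alkyne.

Both reactions start from the same azide, ethyl azide, a chain of three nitrogen atoms, N9, N6 and N4, with the ethyl group on N9; N6 carries the formal positive charge and N4 the formal negative charge. Each partner is a terminal alkyne: C5 carries a hydrogen atom, and C7, joined to C5 by the triple bond, carries a ring. In both the 4-pyridyl member and the oxazol-2-yl member, two bonds form, N9-C5 and N4-C7, and no bond breaks. The one group that is changed is this ring, and it stands directly on C7, an atom that receives a new bond. In the 4-pyridyl member it is a six-membered ring with one nitrogen atom, attached through the carbon opposite that nitrogen. In the oxazol-2-yl member it is a five-membered ring with one oxygen atom and one nitrogen atom, attached through the carbon between them. Each product is a triazole, a five-membered ring of N9, N6, N4, C7 and C5, with the ethyl group on N9, a hydrogen atom on C5 and the changed group on C7.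

No lower barrier is named where the two lie within 1.0 kcal/mol; both members' barriers are counted from the separated molecules; electronic energy and the gas phase hold for every barrier here; one set of geometries, from B3LYP-D3(BJ)/def2-SVP, serves both levels.

At B3LYP/def2-SVP, the 4-pyridyl member has a barrier of 19.6 kcal/mol and the oxazol-2-yl member one of 18.5 kcal/mol, a gap of 1.1 kcal/mol with the oxazol-2-yl member as the lower.

The 4-pyridyl member's barrier stands at 13.9 kcal/mol and the oxazol-2-yl member's at 13.2 kcal/mol at B3LYP-D3(BJ)/def2-SVP; the gap, 0.7 kcal/mol, is too close to call.

The change from B3LYP/def2-SVP to B3LYP-D3(BJ)/def2-SVP moves the 4-pyridyl member's barrier by -5.7 kcal/mol and the oxazol-2-yl member's by -5.3 kcal/mol; with its sign, as the oxazol-2-yl member's barrier less the 4-pyridyl member's, the gap reads -1.1 kcal/mol and then -0.7 kcal/mol: a move of 0.4 kcal/mol.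

For the 420 pairs counted in this class, which 327 reactions make up, by size, the median move is 6.4 kcal/mol for a barrier and 0.6 kcal/mol for a gap, and eight gaps of ten move by 1.4 kcal/mol or less; 213 of the pairs have a gap that is called at B3LYP/def2-SVP: at B3LYP-D3(BJ)/def2-SVP the order is kept in 163 of these, turned round in 7 and too close to call in 43; the count holds this pair too.

Turning to a further pair of the class, the gap at B3LYP/def2-SVP carries over to B3LYP-D3(BJ)/def2-SVP as it is, within 1.4 kcal/mol in eight cases of ten; the barriers themselves move at least twice as far: 6.4 kcal/mol in the median against 0.6 kcal/mol; none of these numbers says how accurate either level is.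

Worked on this pair: a move of 0.4 kcal/mol, within the 1.4 kcal/mol that eight of ten keep; the oxazol-2-yl member has the lower barrier at B3LYP/def2-SVP; at B3LYP-D3(BJ)/def2-SVP the two are too close to call.

How often such an estimate holds was counted on some computed cases of the class; for further cases it may hold less often.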